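In the reactant `Fc1ccccc1[C:1]1=[CH:6][CH2:7][C:8](=[O:4])[CH2:2]1`, an aryl group sits on the alkene carbon C1: a benzene ring that carries fluorine on the carbon next to its point of attachment. The carbonyl oxygen O4 sits on C8, and C8 bears no hydrogen. The two ring neighbours of C8 are the methylene carbons C2 and C7. C2 is bonded to C1, and C7 to C6, the other alkene carbon, which bears one hydrogen. The ring has five members, all of them carbon: C1, C6, C7, C8 and C2.

The step as drawn is `Fc1ccccc1[C:1]1=[CH:6][CH2:7][C:8](=[O:4])[CH2:2]1>>[O+:4]#[C-:8].Fc1ccccc1[C:1]([CH:6]=[CH2:7])=[CH2:2]`.

The step drawn here, read from left to right, is a cheletropic loss of carbon monoxide from a cyclic ketone to a diene.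

Two bonds break, C7-C8 and C2-C8, and they are the two ring bonds at the carbonyl carbon. O4 is then the one partner that C8 retains. The bond C8-O4, drawn double in the ketone, is drawn triple in `[C-:8]#[O+:4]`, where C8 carries a formal negative charge and O4 a formal positive charge. In the five carbon-bearing positions of the old ring, four atoms remain bonded in an open chain, C2, C1, C6 and C7. C1-C2 rises to a double bond, C7-C6 rises to a double bond, and C6-C1 drops to a single bond. No bond forms between atoms that stand apart in the reactant. The diene `[CH2:7]=[CH:6][C:1](=[CH2:2])c1ccccc1F` has methylene ends at C2 and C7, and its inner carbons are C1, with the aryl group, and C6, with its one hydrogen.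

B3LYP-D3(BJ)/def2-SVP, gas phase, for energies, geometries and harmonic frequencies alike; in this class one molecule passes through the saddle point, and both barriers count from the reactant at its lowest located minimum. The energy that vibrations keep at absolute zero, the zero-point energy, differs between starting point and saddle point: that difference is added. The barrier goes from 55.6 kcal/mol in electronic energy to 53.1 kcal/mol with zero-point energy: by -2.5 kcal/mol. In the 383 reactions counted for this class the median correction is -2.5 kcal/mol, four in five from -2.8 kcal/mol to -2.3 kcal/mol. A margin of 0.3 kcal/mol around the electronic barrier less 2.5 kcal/mol took in at least four in five of these reactions: keep it for a further reaction. Here: 55.6 kcal/mol less 2.5 kcal/mol leaves 53.1 kcal/mol, against 53.1 kcal/mol computed: 0.0 kcal/mol apart, inside the margin.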